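The step as drawn: `C[C:2](=O)[O:1]/[CH:4]=[N:8]/C1CCCC1>>C[C:2](=O)[N:8](C1CCCC1)[CH:4]=[O:1]`.

As drawn, from left to right, this step is a Mumm rearrangement.

On the left, C2 is a carbonyl carbon carrying a methyl group, and this acetyl group is joined through a single bond to O1. O1 in turn is bonded to C4, which carries one hydrogen and is double-bonded to N8. N8 carries a cyclopentyl group, a ring of five carbons. The atoms C2, O1, C4 and N8 make up an open chain, with C2 and N8 at its two ends. On the right, N8 carries three groups: the acetyl group through C2, the cyclopentyl group, and a formyl group made up of C4, its hydrogen and O1. The product is an imide, with N8 standing between two carbonyl carbons. Between the two structures, N8-C2 forms and O1-C2 breaks. The acetyl group passes from O1 to N8. C4-O1 rises to a double bond, and C4-N8 drops to a single bond.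

No structure was relaxed in a solvent model: each such model acts on the gas-phase geometries as they are; as its zero a barrier has the reactant at its lowest located minimum; every barrier here is an electronic energy at B3LYP-D3(BJ)/def2-SVP. For this step a barrier of 22.5 kcal/mol in a conductor-like polarizable continuum model of acetonitrile stands beside one of 22.2 kcal/mol in the SMD (solvation model based on density) continuum model of acetonitrile: a change of -0.3 kcal/mol. Among the steps counted for the class, 155 in all, the shifts centre on a median of -0.5 kcal/mol, with eight of ten inside -0.8 kcal/mol to -0.3 kcal/mol; this step, itself counted, lies at the upper edge of that span. With a further step of the class in view, the barrier in the conductor-like model of acetonitrile less 0.5 kcal/mol serves as the estimate of the one in the SMD model of acetonitrile, in most cases within 0.3 kcal/mol (so far does the span reach from its median); what the margin covers is the shift's spread among the counted steps, not a model's error; with 0.3 kcal/mol of margin on 0.5 kcal/mol, eight cases of ten share the sign of the shift, while its size runs from -0.8 kcal/mol to -0.3 kcal/mol. On the present step 22.5 kcal/mol less 0.5 kcal/mol comes out at 22.0 kcal/mol; the calculation in the SMD model of acetonitrile gives 22.2 kcal/mol, so that 0.2 kcal/mol lies between the two, inside the margin; the barrier in the conductor-like model of acetonitrile, left as it is, lies 0.3 kcal/mol from the value computed in the SMD model of acetonitrile.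

How often such an estimate holds was counted on some computed cases of the class; for further cases it may hold less often.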